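`C[N:2](O)[C:4](=[O:6])[C:5]#N`

Look at the reactant with me and start at C4. This carbon carries the carbonyl oxygen O6, and it has two neighbours besides: N2 and C5. N2 bears a methyl group and a hydroxyl group. C5 is the carbon of the cyano group. So what do we have? A single carbonyl carbon that holds a nitrogen on one side and a cyano group on the other. Here is the step you are asked to follow: `C[N:2](O)[C:4](=[O:6])[C:5]#N>>[O+:6]#[C-:4].C[N:2](O)[C:5]#N`.

What has to happen? Compare the two sides of the arrow. C4 and O6 leave as `[C-:4]#[O+:6]`, which means C4 must lose both of its neighbours. C4-C5 breaks, N2-C4 breaks, and N2-C5 forms. The cyano group ends up on N2, and the methyl and hydroxyl groups stay where they are, giving `CN(O)C#N`. At the saddle point, three of the four labelled atoms form a ring, and a bond that changes lies outside it.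

The saddle point and the minima on both sides were optimised at B3LYP-D3(BJ)/def2-SVP in the gas phase. Every other level in this case is a single point on those geometries. That leaves you with three questions. How high is the barrier? What do the other levels give? And how far does each one stand from the level of the geometry?

Let us fix the convention: the level is B3LYP-D3(BJ)/def2-SVP in the gas phase and the energies are given in electronic energy, unless something else is named; a barrier is counted from the minimum at the reactant end of the path. For the step itself, the calculation finds a 79.2 kcal/mol barrier in electronic energy above the minimum at the reactant end of the path at B3LYP-D3(BJ)/def2-SVP in the gas phase.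

What does the single point give once the dispersion term is dropped? It gives a 79.6 kcal/mol barrier in electronic energy above the minimum at the reactant end of the path at B3LYP/def2-SVP//B3LYP-D3(BJ)/def2-SVP in the gas phase. Now change the functional and the basis set at once. That single point comes out with an 80.5 kcal/mol barrier in electronic energy above the minimum at the reactant end of the path at M06-2X/def2-TZVP//B3LYP-D3(BJ)/def2-SVP in the gas phase. The last single point keeps that basis set and takes another functional. Here you read a 79.5 kcal/mol barrier in electronic energy above the minimum at the reactant end of the path at ωB97M-V/def2-TZVP//B3LYP-D3(BJ)/def2-SVP in the gas phase.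

Now turn to the far end of the path. How do the two ends of the step compare? The optimisation level itself has a reaction energy of 25.3 kcal/mol in electronic energy between the minima at the two ends of the path at B3LYP-D3(BJ)/def2-SVP in the gas phase. Dropping the dispersion term leaves a reaction energy of 24.8 kcal/mol in electronic energy between the minima at the two ends of the path at B3LYP/def2-SVP//B3LYP-D3(BJ)/def2-SVP in the gas phase. The two remaining single points have a reaction energy of 17.4 kcal/mol in electronic energy between the minima at the two ends of the path at M06-2X/def2-TZVP//B3LYP-D3(BJ)/def2-SVP in the gas phase and a reaction energy of 17.2 kcal/mol in electronic energy between the minima at the two ends of the path at ωB97M-V/def2-TZVP//B3LYP-D3(BJ)/def2-SVP in the gas phase.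

Back to the barrier, and this time set each level against the geometry's own. What does the dispersion term do? At B3LYP-D3(BJ)/def2-SVP, in electronic energy, the D3(BJ) dispersion term moves the barrier, counted from the minimum at the reactant end of the path, by 0.3 kcal/mol, which counts as about the same. And the next single point? Going from B3LYP-D3(BJ)/def2-SVP to M06-2X/def2-TZVP//B3LYP-D3(BJ)/def2-SVP, in electronic energy in the gas phase, raises the barrier, counted from the minimum at the reactant end of the path, by 1.2 kcal/mol. And the last one? Going from B3LYP-D3(BJ)/def2-SVP to ωB97M-V/def2-TZVP//B3LYP-D3(BJ)/def2-SVP, in electronic energy in the gas phase, moves the barrier, counted from the minimum at the reactant end of the path, by 0.2 kcal/mol, which counts as about the same.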